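In `C/[CH:1]=[CH:9]/COC/[CH:5]=[C:2](\C(F)(F)F)[CH:7]=[CH2:6]>>C[C@@H:1]1[CH2:6][CH:7]=[C:2](C(F)(F)F)[C@@H:5]2COC[C@H:9]21`, a trifluoromethyl group sits on C2 and a methyl group on C1. As drawn, from left to right, this step is an intramolecular Diels-Alder reaction. The reactant is one open-chain ether: its oxygen carries two methylene groups, one bonded to C9 and the other to C5. C9 and C1 are the two carbons of an alkene, and each bears a hydrogen. C5 is one end of a diene that runs on through C2 and C7 to C6, a methylene end; C5 and C7 each bear a hydrogen. The product is a bicyclic ether: a six-membered carbocycle with one double bond, fused to a five-membered ring that holds the oxygen. Two bonds are new on the product side, C6-C1 and C5-C9, and C5-C9 is the bond shared by the two rings. The three double bonds of the reactant are gone: C1-C9, C2-C5 and C6-C7 each drops to a single bond. C7-C2 rises to a double bond. In the product, C1, C5 and C9 are stereocentres, each with one hydrogen, and C6 is a ring methylene. Each reaction energy is taken between the reactant and the product, each at its lowest located minimum; electronic energies in the gas phase are used throughout; one set of geometries, optimised at B3LYP-D3(BJ)/def2-SVP, serves both levels. This step's reaction energy reads -34.3 kcal/mol at B3LYP/def2-SVP and -39.2 kcal/mol at B3LYP-D3(BJ)/def2-SVP: a shift of -4.9 kcal/mol. Over 360 counted steps of this class, the shift has its median at -5.7 kcal/mol; -7.7 kcal/mol to -2.5 kcal/mol holds eight of ten; this step, one of those counted, lies inside that span. For a further step of this class, its reaction energy at B3LYP/def2-SVP less 5.7 kcal/mol stands for the one at B3LYP-D3(BJ)/def2-SVP, allowing 3.2 kcal/mol (how far the span above reaches from its median); that margin is on the change of level alone. This step by the rule: -34.3 kcal/mol less 5.7 kcal/mol comes to -40.0 kcal/mol; the value computed at B3LYP-D3(BJ)/def2-SVP is -39.2 kcal/mol, a gap of 0.8 kcal/mol, inside the margin.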